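`FC(F)(F)C=[C:9]=[O:4].CO[C:7](C)=[C:6]=O`

Question: what stands at the reacting atoms of this reaction, which bonds change between them, and what is new in the product? A trifluoromethyl group stands on the carbon next to C9, and a methoxy group and a methyl group stand on C7, as drawn in `FC(F)(F)C=[C:9]=[O:4].CO[C:7](C)=[C:6]=O>>CO[C@@:7]1(C)/[C:9](=C/C(F)(F)F)[O:4][C:6]1=O`. As drawn, from left to right, this step is a [2+2] cycloaddition of two ketenes to a 4-alkylidene beta-lactone (the diketene type). The molecule `[O:4]=[C:9]=CC(F)(F)F` is a ketene. Its chain of two cumulated double bonds runs from the carbon that carries the trifluoromethyl group and one hydrogen, through C9, to O4. C9 is the central carbon of that chain and bears no hydrogen, and O4 is bonded to C9 alone. The molecule `CO[C:7](C)=[C:6]=O` is a ketene as well. Its chain runs from C7, through C6, to an unlabelled oxygen. C7 is the terminal carbon, bears no hydrogen, and carries the methoxy group through its oxygen, along with the methyl group. C6 is the central carbon of this second chain. Four atoms react: C7 and C6 of one molecule, C9 and O4 of the other. Two bonds form, C7-C9 and C6-O4, and no bond breaks as drawn. C7-C6 drops to a single bond. C9-O4 drops to a single bond. The product has a new four-membered ring made of C7, C9, O4 and C6. In it, C7 bears the methoxy group and the methyl group and is a stereocentre, C9 bears an exocyclic double bond to the carbon with the trifluoromethyl group, O4 is the ring oxygen, and C6 is a carbonyl carbon. B3LYP-D3(BJ)/def2-SVP for energies, geometries and harmonic frequencies alike, ideal gases at 298.15 K and 1 atm each; in this class two molecules meet at the saddle point, and barriers count from the separated molecules. A Gibbs free energy of activation adds to the electronic barrier the changes in zero-point energy, thermal enthalpy and, times minus the temperature, entropy. The barrier goes from 10.9 kcal/mol in electronic energy to 25.2 kcal/mol in free energy: by +14.3 kcal/mol. By itself the entropy term is +13.9 kcal/mol: two molecules that moved freely are one unit at the saddle point, and that motion is now vibration. Four in five of 272 counted reactions of the class show a correction from +13.1 kcal/mol to +14.9 kcal/mol, median +14.0 kcal/mol; here it lies inside that range. For a further reaction of the class: its electronic barrier plus 14.0 kcal/mol, margin 0.9 kcal/mol: enough in at least four of five counted reactions. This reaction's own sum, 24.9 kcal/mol, misses the computed 25.2 kcal/mol by 0.3 kcal/mol: inside the margin.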